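The bonds to be made in `COC(=O)[N:8]=[N+:6]=[N-:2].C[C:7](CO)=[CH2:1]>>COC(=O)[N:8]1[N:6]=[N:2][C@@:7](C)(CO)[CH2:1]1` are N8-C1 and N2-C7. No bond is drawn as lost outright, and the other changes are changes of order. N8-N6 drops to a single bond, and C1-C7 drops to a single bond. N6-N2 is drawn as a double bond on both sides of the arrow.

The azide `COC(=O)[N:8]=[N+:6]=[N-:2]` presents a chain of three nitrogens, with the methoxycarbonyl group on N8, a formal positive charge on N6 and a formal negative charge on N2. The alkene `[CH2:1]=[C:7](C)CO` has a methylene end at C1, and its other carbon, C7, carries a methyl group and a hydroxymethyl group. The new links pair the end nitrogen N8, which bears the methoxycarbonyl group, with the methylene end, and the end nitrogen N2 with the carbon that holds both substituents. The product `COC(=O)[N:8]1[CH2:1][C@:7](C)(CO)[N:2]=[N:6]1` contains a ring of five atoms, N8, N6, N2, C7 and C1, and C7 is drawn there as a stereocentre. Its methyl and hydroxymethyl groups stay on C7, and the methoxycarbonyl group stays on N8. As drawn, from left to right, this step is a 1,3-dipolar cycloaddition of an azide to an alkene.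

From here the discussion needs the calculation. For all that comes next, the level is B3LYP-D3(BJ)/def2-SVP in the gas phase, the energies are given in electronic energy and a barrier is counted from the complex of the two partners, unless something else is named. Throughout, bond orders are Wiberg bond orders in the IAO basis. Along the path the bonds change in one stage.

The pairs to watch are N8 with C1 and N2 with C7: the point at 2% of the stretch of the path in which the bonds change has an electronic energy at B3LYP-D3(BJ)/def2-SVP in the gas phase of 12.9 kcal/mol above the complex of the two partners, with 2.49 Å for N8-C1 (bond order 0.06), 2.69 Å for N2-C7 (0.05). Where does the transition state lie along this stretch? The transition state comes at 44% of the stretch of the path in which the bonds change. What separates N8 from C1 and N2 from C7 at that place? The point at 44% of the stretch of the path in which the bonds change has an electronic energy at B3LYP-D3(BJ)/def2-SVP in the gas phase of 20.3 kcal/mol above the complex of the two partners, with 2.17 Å for N8-C1 (bond order 0.31), 2.17 Å for N2-C7 (0.32).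

How high does the transition state stand? The climb comes out as a 20.3 kcal/mol barrier at B3LYP-D3(BJ)/def2-SVP in the gas phase, in electronic energy, above the complex of the two partners. The second level of the calculation puts it at a 25.0 kcal/mol barrier at ωB97M-V/def2-TZVP//B3LYP-D3(BJ)/def2-SVP in the gas phase, in electronic energy, above the complex of the two partners. How far have the two forming bonds come at the transition state? Early or late is judged here by the bond orders: on average the two forming bonds have come 33% of their way at the transition state (early under 40%, late over 60%), which makes it early; the place on the way, in per cent of the stretch, is a second measure.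

Attention then returns to N8-C1 and N2-C7: the point at 99% of the stretch of the path in which the bonds change has an electronic energy at B3LYP-D3(BJ)/def2-SVP in the gas phase of 11.5 kcal/mol below the complex of the two partners, with 1.58 Å for N8-C1 (bond order 0.91), 1.56 Å for N2-C7 (0.91). At 99% of that stretch the path is not yet at its end: the energy there lies 13.5 kcal/mol above the minimum at the product end of the path. The step has a reaction energy of -25.0 kcal/mol at B3LYP-D3(BJ)/def2-SVP in the gas phase, in electronic energy, between the minima at the two ends of the path.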